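Question: which bonds change in `Clc1cccc([C:2]#[N+:8][O-:7])c1.CS[CH:9]=[CH2:4]>>CS[C@H:9]1[C:2](c2cccc(Cl)c2)=[N:8][O:7][CH2:4]1`, and what sits at the reacting atoms?

The step drawn here, read from left to right, is a 1,3-dipolar cycloaddition of a nitrile oxide to an alkene.

Two bonds have to be made, C2-C9 and O7-C4, and no bond has to be broken outright. C9-C4 drops to a single bond, and the triple bond C2-N8 becomes a double bond. The nitrile oxide `[O-:7][N+:8]#[C:2]c1cccc(Cl)c1` carries a meta-chlorophenyl ring on C2; its chain runs from C2 through N8, which bears a formal positive charge, to O7, which bears a formal negative charge. The alkene `[CH2:4]=[CH:9]SC` is methyl vinyl sulfide: C9 holds one hydrogen and, through sulfur, the methylthio group, and C4 is the methylene end with two hydrogens. The product `CS[C@@H:9]1[CH2:4][O:7][N:8]=[C:2]1c1cccc(Cl)c1` has a ring of five atoms and no formal charges, and C9 in it is a stereocentre, drawn as one enantiomer.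

Nothing was optimised in a solvent model: the gas-phase geometries are kept, and the energy in such a model is computed on them as they are; the zero of every barrier is the separated molecules; the barriers told here are electronic energies, all at B3LYP-D3(BJ)/def2-SVP. This step has a barrier of 11.3 kcal/mol in the gas phase and one of 13.5 kcal/mol in a conductor-like polarizable continuum model of acetonitrile; that makes a shift of +2.2 kcal/mol. Taking the 1,540 counted steps of the class together, this change of medium moves the barrier by +1.6 kcal/mol in the median; +0.8 kcal/mol to +3.0 kcal/mol covers eight of ten steps; this step belongs to those counted and lies within that span. As for a further step of this class, its barrier in the gas phase plus 1.6 kcal/mol stands for the one in the conductor-like model of acetonitrile, the margin being 1.4 kcal/mol (so far does the span reach from its median); that margin is on the change of medium alone; the margin of this class is larger than half of its median shift (1.4 kcal/mol against 1.6 kcal/mol): in eight of ten counted steps the barrier shifts the same way, by +0.8 kcal/mol at one end and +3.0 kcal/mol at the other. This step's barrier by the rule is 11.3 kcal/mol plus 1.6 kcal/mol, which is 12.9 kcal/mol, beside 13.5 kcal/mol computed in the conductor-like model of acetonitrile; the two lie 0.6 kcal/mol apart, inside the margin; without the 1.6 kcal/mol of the rule the gap is 2.2 kcal/mol.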